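`C[C:2]#[N+:8][CH-:1]/[C:4](C)=[C:10](/F)[CH3:9]`

The bond to be made, H9-C2, and the bond to be broken, H9-C9, are read from `C[C:2]#[N+:8][CH-:1]/[C:4](C)=[C:10](/F)[CH3:9]>>C/[CH:2]=[N:8]/[CH:1]=[C:4](/C)[C:10](F)=[CH2:9]`. As drawn, from left to right, this step is a [1,6] shift of hydrogen from a methyl group, cis to the dipole on the far carbon of the vinyl group, to the nitrile carbon of a C-vinyl nitrile ylide, giving a 2-azatriene. In the reactant, C2 carries a methyl group and is triply bonded to N8, which bears the formal positive charge. N8 is bonded to C1, which carries one hydrogen and the formal negative charge. C4 carries a methyl group, and C10 carries fluorine and the methyl carbon C9, the atom that holds H9. With the former H9 on C2, the product has no formal charges. C2 now carries one hydrogen and a methyl group and is doubly bonded to N8. C4-C1 rises to a double bond, C10-C4 drops to a single bond, and C9-C10 rises to a double bond, with C9 as a methylene end. Barriers are told in electronic energy, at B3LYP-D3(BJ)/def2-SVP; every barrier is taken from the reactant at its lowest located minimum; no structure was relaxed in a solvent model: each such model acts on the gas-phase geometries as they are. For this step the calculation gives a barrier of 13.1 kcal/mol in the gas phase and of 13.8 kcal/mol in a conductor-like polarizable continuum model of toluene: a change of +0.7 kcal/mol. Across the 166 steps counted in this class, the shift of the barrier has +0.6 kcal/mol as its median and +0.4 kcal/mol to +0.8 kcal/mol as the span of eight in ten; this step belongs to those counted and lies within that span. If a further step of this class is in question, add 0.6 kcal/mol to its barrier in the gas phase to estimate the one in the conductor-like model of toluene; the margin on that is 0.2 kcal/mol, the farthest that the span runs from its median; the margin is on the shift alone, not on how true the continuum model is. For the step at hand, 13.1 kcal/mol plus 0.6 kcal/mol gives 13.7 kcal/mol, beside 13.8 kcal/mol computed in the conductor-like model of toluene; the gap, 0.1 kcal/mol, lies inside the margin; the barrier in the gas phase, left as it is, lies 0.7 kcal/mol from the value computed in the conductor-like model of toluene.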